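Let us start at the board with the bonds that change. `C=[CH:1]/[CH:5]=[CH:7]\[NH2:9]>>[H][H].[H]/[N:9]=[CH:7]/[CH:5]=[C:1]=C` As drawn, the reactant is an open chain of four carbons, a diene with an amino group at one end; the products are dihydrogen and an imine joined to an allene. H9-H1 forms, while C1-H1 breaks and N9-H9 breaks. In the calculation, the product end of the path is one complex in which the product molecules lie side by side.

Reactant end of the path, transition state, product end: in that order, the named atoms' IAO charges, at B3LYP-D3(BJ)/def2-SVP, in e: H1 0.11, -0.07, -0.04; C1 -0.12, 0.07, 0.09; C5 -0.24, -0.23, -0.22; C7 -0.02, 0.03, 0.05; N9 -0.47, -0.41, -0.42; H9 0.25, 0.11, 0.02. H1 is the hydrogen on the inner carbon of the terminal vinyl group, and the largest shift toward negative charge among the named atoms on the way to the transition state is H1's: 0.18 e. C1 is the carbon that carries H1, with the terminal methylene group on one side and C5 on the other; on the way to the transition state C1 has become more positive by 0.19 e: the largest such shift among the named atoms. By the transition state the larger part of the shift in charge on the named atoms has taken place.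

Once more in the order reactant end of the path, transition state, product end, the bonds that change have these Wiberg orders (IAO basis, at B3LYP-D3(BJ)/def2-SVP): H9-H1 0.00, 0.59, 0.98; C1-H1 0.94, 0.26, 0.00; N9-H9 0.91, 0.31, 0.02; C5-C1 1.15, 1.55, 1.84; C7-C5 1.68, 1.28, 1.06; N9-C7 1.19, 1.64, 1.92. The reacting atoms make up a ring of six at the transition state, in which H9 of the amino group meets H1 of the vinyl group. Over the bonds that form or break (H9-H1, C1-H1 and N9-H9), and not over those that only change their order, the synchronicity at the transition state comes to 0.95; at 1 all of them would have gone through the same share of their change in bond order. Added up over the changing bonds that end at one atom, the Wiberg orders at the reactant end of the path, at the transition state and at the product end come to: H1 (H9-H1 and C1-H1): 0.94, 0.85, 0.98, at the transition state neither lowest nor highest by as much as 0.10; C1 (C1-H1 and C5-C1): 2.09, 1.81, 1.84, at the transition state neither lowest nor highest by as much as 0.10. For the departure of H1 and H9 from the chain as dihydrogen, we get from the calculation a barrier of 75.0 kcal/mol in electronic energy above the minimum at the reactant end of the path at ωB97M-V/def2-TZVP//B3LYP-D3(BJ)/def2-SVP in the gas phase.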